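`C[C:5](C)=[S+:7][O-:9].c1cc([C:4]#[CH:3])co1`

Two methyl groups sit on C5, a furan ring sits on C4, and C3 carries a single hydrogen: you can read all of that straight off `C[C:5](C)=[S+:7][O-:9].c1cc([C:4]#[CH:3])co1>>C[C:5]1(C)[S:7][O:9][CH:3]=[C:4]1c1ccoc1`. C5 is double-bonded to S7, and S7 holds O9. S7 bears the formal plus charge and O9 the formal minus. Which bonds have to form? C5-C4 and O9-C3, two in all, while C5-S7 drops to a single bond. The product ring holds five atoms.

As drawn, from left to right, this step is a 1,3-dipolar cycloaddition of a sulfine (a thiocarbonyl oxide) to an alkyne.

What can you foresee from the structures alone? The forecaster reasoned that C5 had to bond to C4 and that this would bring the quaternary centre close to the furan ring. It expected that approach to raise the barrier. The forecaster expected the furan ring to help somewhat by stabilising charge developing at C4. The forecaster reasoned that an alkyne was a poor partner and that a sulfine was a moderately reactive dipole. For the overall energy, the forecaster reasoned that swapping a weak carbon-sulfur pi bond and an alkyne pi bond for two new sigma bonds should release energy. It expected the lost dipole stabilisation and the new ring to temper that release.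

Now to the numbers. The level is ωB97M-V/def2-TZVP//B3LYP-D3(BJ)/def2-SVP in the gas phase and the energies are given in electronic energy, unless something else is named; a barrier is counted from the separated molecules. How high is the saddle point? The calculation finds a barrier in electronic energy above the separated molecules at ωB97M-V/def2-TZVP//B3LYP-D3(BJ)/def2-SVP in the gas phase that comes to 24.7 kcal/mol. The blind forecast of 27.0 kcal/mol for the barrier in electronic energy above the separated molecules at ωB97M-V/def2-TZVP//B3LYP-D3(BJ)/def2-SVP in the gas phase came out 2.3 kcal/mol too high.

But which energy do you mean by the barrier? Add zero-point energy and you arrive at a barrier in electronic energy with zero-point energy above the separated molecules at ωB97M-V/def2-TZVP//B3LYP-D3(BJ)/def2-SVP in the gas phase that comes to 25.7 kcal/mol. Enthalpy brings a barrier in enthalpy above the separated molecules at ωB97M-V/def2-TZVP//B3LYP-D3(BJ)/def2-SVP in the gas phase that comes to 25.1 kcal/mol. Free energy gives a barrier in free energy (harmonic, 1 atm) above the separated molecules at ωB97M-V/def2-TZVP//B3LYP-D3(BJ)/def2-SVP in the gas phase that comes to 38.8 kcal/mol.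

What does the treatment of low modes after Grimme do? It places each vibration's entropy between that of a harmonic oscillator and that of a free rotor, the softer vibrations closer to the rotor. With that treatment you get a barrier in free energy (low modes after Grimme, 1 atm) above the separated molecules at ωB97M-V/def2-TZVP//B3LYP-D3(BJ)/def2-SVP in the gas phase that comes to 39.5 kcal/mol. Change the standard state, and the harmonic treatment yields a barrier in free energy (harmonic, 1 M) above the separated molecules at ωB97M-V/def2-TZVP//B3LYP-D3(BJ)/def2-SVP in the gas phase that comes to 36.9 kcal/mol. The treatment after Grimme at that standard state yields a barrier in free energy (low modes after Grimme, 1 M) above the separated molecules at ωB97M-V/def2-TZVP//B3LYP-D3(BJ)/def2-SVP in the gas phase that comes to 37.6 kcal/mol.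

Where do you start counting? Until now the count began at the separated molecules. Start instead from the complex, and you have a barrier in electronic energy above the complex of the two partners at ωB97M-V/def2-TZVP//B3LYP-D3(BJ)/def2-SVP in the gas phase that comes to 30.4 kcal/mol. In free energy that same start gives a barrier in free energy (harmonic, 1 atm) above the complex of the two partners at ωB97M-V/def2-TZVP//B3LYP-D3(BJ)/def2-SVP in the gas phase that comes to 33.3 kcal/mol. How far apart do the two zeros lie? Counted from the complex of the two partners the barrier in electronic energy at B3LYP-D3(BJ)/def2-SVP in the gas phase is 8.0 kcal/mol higher than counted from the separated molecules. The depth of the complex is no sharp number here: in a double-zeta basis close partners borrow each other's basis functions, and that lowers both the complex and the transition state by a few kcal/mol against the separated molecules.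

Where does the step lead? The path shows a -48.8 kcal/mol reaction energy in electronic energy between the minima at the two ends of the path at B3LYP-D3(BJ)/def2-SVP in the gas phase. The calculation then has a -40.5 kcal/mol reaction energy in electronic energy between the minima at the two ends of the path at ωB97M-V/def2-TZVP//B3LYP-D3(BJ)/def2-SVP in the gas phase. The step delivers a -45.7 kcal/mol reaction energy in electronic energy between the separate, relaxed molecules of the two sides at ωB97M-V/def2-TZVP//B3LYP-D3(BJ)/def2-SVP in the gas phase. The blind forecast of -36.0 kcal/mol for the reaction energy in electronic energy between the separate, relaxed molecules of the two sides at ωB97M-V/def2-TZVP//B3LYP-D3(BJ)/def2-SVP in the gas phase came out 9.7 kcal/mol too high.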